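The groups at the reacting atoms can be read off the reaction as drawn, `CC[S@:9](=O)[O:8][CH2:3][C:2]#[C:1]c1ccc(C)cc1>>CC[S:9](=O)(=[O:8])[C:1](c1ccc(C)cc1)=[C:2]=[CH2:3]`. As drawn, from left to right, this step is a [2,3] rearrangement of a propargyl sulfinate to an allenyl sulfone. In the reactant, S9 carries an ethyl group, a doubly bonded oxygen and the singly bonded O8, and the drawing specifies its configuration. O8 links the sulfur to the methylene carbon C3. C3 is attached to C2, one end of the alkyne, and the other alkyne carbon, C1, bears a para-tolyl group. The product is an allene with C1, C2 and C3 as its three carbons: C3 is a terminal methylene, C2 is the middle carbon, and C1 holds the sulfonyl group beside the para-tolyl group. Between these two structures, C1-S9 forms and C3-O8 breaks. C2-C3, single in the reactant, rises to a double bond. O8-S9 also rises to a double bond, which gives the sulfur two doubly bonded oxygens and leaves S9 with no drawn configuration. C1-C2, a triple bond in the reactant, is a double bond in the product. At the saddle point the reacting atoms S9, O8, C3, C2 and C1 form a ring of five atoms.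

A barrier is counted from the reactant at its lowest located minimum; the structures are the gas-phase ones throughout, and a solvent model is laid on them in single-point calculations; all barriers rest on electronic energies from B3LYP-D3(BJ)/def2-SVP. This step has a barrier of 33.3 kcal/mol in the gas phase and one of 30.9 kcal/mol in a conductor-like polarizable continuum model of acetonitrile; the shift with the change of medium is -2.4 kcal/mol. With 85 steps of this class counted, the median of the shifts is -1.9 kcal/mol, and -3.0 kcal/mol to -1.3 kcal/mol is the span of eight in ten; this step is not one of the counted; it lies within that span. With a further step of the class in view, its barrier in the gas phase less 1.9 kcal/mol stands for the one in the conductor-like model of acetonitrile; the margin on that is 1.1 kcal/mol, the farthest that the span runs from its median; such a margin leaves the continuum model's own error aside; at 1.1 kcal/mol the margin is over half of the median's 1.9 kcal/mol: the rule says which way the barrier shifts rather than how far. Carried out on this step, the rule gives 33.3 kcal/mol less 1.9 kcal/mol, that is 31.4 kcal/mol, and the calculation in the conductor-like model of acetonitrile has 30.9 kcal/mol, so that 0.5 kcal/mol lies between the two, inside the margin; with nothing taken off the gap would be 2.4 kcal/mol. Oxidised sulfur needs a larger basis than def2-SVP. B3LYP-D3(BJ)/def2-SVP puts this step's gas-phase barrier too high: on the same geometries ωB97M-V/def2-TZVP gives 28.0 kcal/mol.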